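Let us put on the board what the forecaster could see, and what it could not. It had the two structures, `CCC(=O)[C:4]#[C:3][CH2:7][O:5][CH:8]=[CH2:6]` going to `CCC(=O)[C:4]([CH2:6][CH:8]=[O:5])=[C:3]=[CH2:7]`, the list of bonds that change, and the level and medium of the calculation. It had no energy, no length, no bond order.

We read the drawing ourselves. C4 carries the propanoyl group and is triply bonded to C3. C3 is joined to the methylene C7, C7 to the ether oxygen O5, O5 to C8, and C8 is doubly bonded to the terminal methylene C6. In the product C6-C4 is a new bond and O5-C7 is lost. C8-O5 rises to a double bond, the aldehyde, and C7-C3 rises to a double bond, one end of the allene. C6-C8 drops to a single bond, and C4-C3 drops from a triple to a double bond. The reacting atoms C4, C3, C7, O5, C8 and C6 form a ring of six at the transition state.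

Now the forecast. The forecaster expected the bond shifts to run through one cyclic transition structure with no intermediate. The forecaster reasoned that the ketone on C4 would pull electron density out of the alkyne. Mistaking C4 for the alkyne's electrophilic end, which in this ynone is the β carbon C3, it thought that C6 would then attack the acyl-bearing carbon with some polar character, and that this should bring the barrier down somewhat. It expected conjugation of the growing allene with the ketone to help as well. Against that, the forecaster argued that the alkyne would have to bend toward the allene at a cost in energy. The forecaster judged that frozen rotations in the cyclic structure would add a further penalty to the free energy. For the geometry, it expected the carbon-oxygen bond to be clearly stretched and the new carbon-carbon contact to be still long, since it thought that bond formation at the bending alkyne would trail the cleavage slightly. The forecaster pictured both bonds about midway and concluded that the transition state would be central.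

We turn to the calculation, and geometry comes before energy. At the saddle point the optimised structure has C6-C4 at 2.00 Å at the transition state, against C6-C4 at 1.52 Å at the product end of the path. The blind forecast of 2.25 Å for C6-C4 at the transition state was 0.25 Å too long. The ether bond starts with O5-C7 at 1.41 Å at the reactant end of the path, and the saddle point shows O5-C7 at 1.52 Å at the transition state. On this second length, the forecast of 1.95 Å for O5-C7 was 0.43 Å too long.

How high is the saddle point? A word on conventions: unless something else is named, an energy here is a free energy (harmonic, 1 atm) at ωB97M-V/def2-TZVP on geometries from B3LYP-D3(BJ)/def2-SVP in the gas phase, and a barrier is counted from the reactant at its lowest located minimum. For the climb we find a 28.0 kcal/mol barrier in free energy (harmonic, 1 atm) above the reactant at its lowest located minimum at ωB97M-V/def2-TZVP//B3LYP-D3(BJ)/def2-SVP in the gas phase. As to that height, the blind forecast of 29.0 kcal/mol for the barrier in free energy (harmonic, 1 atm) above the reactant at its lowest located minimum at ωB97M-V/def2-TZVP//B3LYP-D3(BJ)/def2-SVP in the gas phase was 1.0 kcal/mol too high, which counts as a hit. On the other side of the saddle point lies the product, with a reaction energy in free energy (harmonic, 1 atm) between the separate, relaxed molecules of the two sides at ωB97M-V/def2-TZVP//B3LYP-D3(BJ)/def2-SVP in the gas phase that comes to -26.5 kcal/mol.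

How far have the bonds come at the top? One more convention: bond orders are Wiberg bond orders in the IAO basis and charges are IAO charges, at B3LYP-D3(BJ)/def2-SVP. For the new bond, C6-C4 stands at 43% of its change in bond order at the transition state, while for the ether bond O5-C7 stands at 16% of its change in bond order. The guess that bond formation would trail the cleavage does not hold: by this measure the new bond leads. On average the two forming and breaking bonds stand at 30% of their change in bond order. That leaves the place of the saddle point on the path: the blind forecast that the transition state would be central does not hold: this is an early transition state.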